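On seeing `C[C@H:3]([NH2:9])[C@H:6](C)[O:4]N` beside `C[C@@H:6]([NH2:9])[C@@H:3](C)[O:4]N`, the forecaster thought of an exchange of places. The amino group on C3 and the aminooxy group on C6 would trade carbons in one event, and each migrating atom was pictured as passing through a bridging position between C3 and C6.

What do the drawn structures themselves say? In `C[C@H:6]([O:4]N)[C@H:3](C)[NH2:9]>>C[C@@H:6]([NH2:9])[C@@H:3](C)[O:4]N` the bonds C6-N9 and C3-O4 form, while C6-O4 and C3-N9 break. C3 and C6 each carry a methyl group and a hydrogen. The reacting atoms C3, O4, C6 and N9 make up a ring of four atoms at the saddle point.

Where on the path would the saddle point lie? The forecaster mistook the two ends of the path, which are mirror images, for the same molecule apart from the labels. It reasoned that the product should therefore sit at essentially the energy of the reactant, and that the transition state should be central.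

How high would the barrier be? The forecaster argued that the exchange would have no driving force and that two sigma bonds would have to give way while two others are made. It thought that neither migrating atom would offer a low-lying empty orbital for bonding to both carbons at once. The lone pairs on oxygen and nitrogen were expected to repel each other as the four atoms gather. The methyl groups, in the forecaster's view, could not make up for this. It concluded that the barrier should lie beyond thermal reach.

How long would the forming bonds be? The forecaster pictured a bridging oxygen with stretched distances to both carbons. It reasoned that nitrogen forms the longer bonds, so C6-N9 was expected to be somewhat longer than C3-O4 at the saddle point.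

Now the geometry of the optimised saddle point, beginning with nitrogen. The reactant has C3-N9 measuring 1.46 Å at the reactant end of the path, and at the top of the path the new contact appears as C6-N9 measuring 1.63 Å at the transition state. The forecast of 2.05 Å for C6-N9 is 0.42 Å longer than the calculated value.

Oxygen comes next. It starts from C6-O4 measuring 1.43 Å at the reactant end of the path, and the saddle point shows C3-O4 measuring 2.34 Å at the transition state. For this distance, the forecast of 1.95 Å for C3-O4 is 0.39 Å shorter than the calculated value. As to the oxygen's two contacts, C3-O4 at the transition state, 2.34 Å, and C6-O4, 2.34 Å, are about the same.

How far has each bond come? Here bond orders are Wiberg bond orders in the IAO basis and charges are IAO charges, at B3LYP-D3(BJ)/def2-SVP. On the nitrogen side, C6-N9 has made 70% of its change in bond order at the transition state, and C3-N9 has made 30% of its change in bond order. On the oxygen side, C6-O4 has made 91% of its change in bond order, and C3-O4 has made 9% of its change in bond order. The charge on the oxygen goes with this: the calculation finds O4 with a charge of -0.34 e at the reactant end of the path and O4 with a charge of -0.72 e at the transition state. Over the whole set, on average the four forming and breaking bonds stand at 50% of their change in bond order. On the position of the saddle point, the blind forecast that the transition state would be central holds: the transition state is central.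

What remains is the height of the climb. For the energies, barriers are counted from the minimum at the reactant end of the path; unless something else is named they are given in electronic energy, in the gas phase, at M06-2X/def2-TZVP//B3LYP-D3(BJ)/def2-SVP. Between the two ends the computation yields a reaction energy in electronic energy between the minima at the two ends of the path at M06-2X/def2-TZVP//B3LYP-D3(BJ)/def2-SVP in the gas phase that comes to 0.0 kcal/mol. The saddle point stands for an 80.9 kcal/mol barrier in electronic energy above the minimum at the reactant end of the path at M06-2X/def2-TZVP//B3LYP-D3(BJ)/def2-SVP in the gas phase. The blind forecast of 55.0 kcal/mol for the barrier in electronic energy above the minimum at the reactant end of the path at M06-2X/def2-TZVP//B3LYP-D3(BJ)/def2-SVP in the gas phase lies 25.9 kcal/mol under the calculated value.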